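`COc1ccccc1[C:8](=[O:3])[CH2:1][SiH:5](C)C`

Look at the ketone first. C8 carries the carbonyl oxygen O3, an aryl ring with a methoxy group ortho to it, and the methylene carbon C1. C1 in turn carries the silicon atom Si5, which holds two methyl groups and one hydrogen. The change as drawn is `COc1ccccc1[C:8](=[O:3])[CH2:1][SiH:5](C)C>>COc1ccccc1[C:8]([O:3][SiH:5](C)C)=[CH2:1]`. As drawn, from left to right, this step is a 1,3-shift of a silyl group from carbon to oxygen. Reading the two sides, Si5-C1 breaks and Si5-O3 forms. C1-C8 rises to a double bond, and C8-O3 drops to a single bond.

The forecaster pictured a cyclic transition state with a pentacoordinate silicon bound to C1 and O3 at once. It reasoned that silicon would tolerate such a geometry. The forecaster judged that the cyclic arrangement would cost energy, and it thought that the aryl ring on C8 would give some of that back by stabilising developing enolate character. For the overall balance, the forecaster reasoned that the step would trade a silicon-carbon bond for a stronger silicon-oxygen bond. It expected the swap of a carbonyl double bond for a weaker carbon-carbon double bond to offset part of that gain, and it concluded that the step should run downhill.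

Now for how high the climb is. Barriers are counted from the reactant at its lowest located minimum; unless something else is named they are given in electronic energy, in the gas phase, at ωB97M-V/def2-TZVP//B3LYP-D3(BJ)/def2-SVP. The calculation gives a 29.7 kcal/mol barrier in electronic energy above the reactant at its lowest located minimum at ωB97M-V/def2-TZVP//B3LYP-D3(BJ)/def2-SVP in the gas phase. The blind forecast of 29.0 kcal/mol for the barrier in electronic energy above the reactant at its lowest located minimum at ωB97M-V/def2-TZVP//B3LYP-D3(BJ)/def2-SVP in the gas phase was 0.7 kcal/mol too low, which counts as a hit.

A chemist planning a reaction will want to see that figure in other kinds of energy. Zero-point energy brings a 28.5 kcal/mol barrier in electronic energy with zero-point energy above the reactant at its lowest located minimum at ωB97M-V/def2-TZVP//B3LYP-D3(BJ)/def2-SVP in the gas phase. Enthalpy shows a 28.3 kcal/mol barrier in enthalpy above the reactant at its lowest located minimum at ωB97M-V/def2-TZVP//B3LYP-D3(BJ)/def2-SVP in the gas phase. Free energy comes next, with a 28.6 kcal/mol barrier in free energy (harmonic, 1 atm) above the reactant at its lowest located minimum at ωB97M-V/def2-TZVP//B3LYP-D3(BJ)/def2-SVP in the gas phase. Going from electronic energy to free energy (harmonic, 1 atm) at B3LYP-D3(BJ)/def2-SVP in the gas phase lowers the barrier, counted from the reactant at its lowest located minimum, by 1.1 kcal/mol.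

The treatment after Grimme gives each vibration an entropy between that of a harmonic oscillator and that of a free rotor, closer to the rotor the softer the vibration, and it keeps zero-point energy and enthalpy harmonic. That treatment yields a 28.6 kcal/mol barrier in free energy (low modes after Grimme, 1 atm) above the reactant at its lowest located minimum at ωB97M-V/def2-TZVP//B3LYP-D3(BJ)/def2-SVP in the gas phase. The other standard state, with harmonic modes, comes to a 28.6 kcal/mol barrier in free energy (harmonic, 1 M) above the reactant at its lowest located minimum at ωB97M-V/def2-TZVP//B3LYP-D3(BJ)/def2-SVP in the gas phase. With both settings changed, the figure is a 28.6 kcal/mol barrier in free energy (low modes after Grimme, 1 M) above the reactant at its lowest located minimum at ωB97M-V/def2-TZVP//B3LYP-D3(BJ)/def2-SVP in the gas phase.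

The count can also start elsewhere. The reactant end of the path is a minimum of its own, and from there the calculation finds a 26.3 kcal/mol barrier in electronic energy above the minimum at the reactant end of the path at ωB97M-V/def2-TZVP//B3LYP-D3(BJ)/def2-SVP in the gas phase.

Where does the step lead? The two sides show a -7.0 kcal/mol reaction energy in electronic energy between the separate, relaxed molecules of the two sides at ωB97M-V/def2-TZVP//B3LYP-D3(BJ)/def2-SVP in the gas phase. The blind forecast of -14.0 kcal/mol for the reaction energy in electronic energy between the separate, relaxed molecules of the two sides at ωB97M-V/def2-TZVP//B3LYP-D3(BJ)/def2-SVP in the gas phase was 7.0 kcal/mol too low. The path's ends show a -10.2 kcal/mol reaction energy in electronic energy between the minima at the two ends of the path at ωB97M-V/def2-TZVP//B3LYP-D3(BJ)/def2-SVP in the gas phase. The same ends also give a -7.1 kcal/mol reaction energy in electronic energy between the minima at the two ends of the path at B3LYP-D3(BJ)/def2-SVP in the gas phase.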